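`C[Si](C)(C)C[C:5]1=[CH:3][C@H:2](C)[O:4]1>>C[Si](C)(C)C[C:5](/[CH:3]=[CH:2]/C)=[O:4]`

`C[C@H:2]1[CH:3]=[C:5]([N+](=O)[O-])[O:4]1>>C/[CH:2]=[CH:3]/[C:5]([N+](=O)[O-])=[O:4]`

As drawn, from left to right, either reaction is a four-electron ring opening of a 2H-oxete.

Same in both the (trimethylsilyl)methyl member and the nitro member: the reactant is a four-membered ring of three carbons and one oxygen, with one carbon-carbon double bond and a methyl group on the saturated ring carbon. Going round the ring: C2 carries the methyl and a hydrogen, C3 carries a hydrogen, C5 carries the varied group, and O4 links C5 back to C2. C5-C3 is the drawn double bond. The bond changes are the same for both reactions. O4-C2 breaks, and no bond forms between atoms that were apart. O4-C5 rises to a double bond, C3-C2 rises to a double bond, and C5-C3 drops to a single bond. The one group changed sits on C5: the (trimethylsilyl)methyl member has a (trimethylsilyl)methyl group, attached through its methylene carbon, and the nitro member has a nitro group, attached through nitrogen. C5 gains and loses no neighbour, but both its ring bonds change order, and it is bonded to O4, one end of the breaking bond. Each product is an open chain: C5 is now a carbonyl carbon still carrying the group, joined through C3 to C2, with the double bond drawn trans.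

Electronic energy and the level B3LYP-D3(BJ)/def2-SVP apply to every barrier here; which barrier is the lower is said only for gaps over 1.0 kcal/mol; no structure is optimised anew in the solvent model: the geometries are the gas-phase ones; a barrier means, for both members, the height above the reactant at its lowest located minimum.

In the gas phase the calculation gives 22.3 kcal/mol for the (trimethylsilyl)methyl member and 19.9 kcal/mol for the nitro member: the nitro member has the lower barrier, by 2.4 kcal/mol.

The barriers in a conductor-like polarizable continuum model of toluene are 21.6 kcal/mol for the (trimethylsilyl)methyl member and 18.6 kcal/mol for the nitro member; the nitro member's is the lower by 3.0 kcal/mol.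

Set against the gas phase, the conductor-like model of toluene moves the (trimethylsilyl)methyl member's barrier by -0.7 kcal/mol and the nitro member's by -1.3 kcal/mol; the nitro member's barrier less the (trimethylsilyl)methyl member's makes a gap of -2.4 kcal/mol before the change and of -3.0 kcal/mol after, a move of 0.6 kcal/mol.

Taking the counted pairs of the class together, 368 pairs of 264 reactions, barriers move by 1.0 kcal/mol in the median, gaps by 0.2 kcal/mol, each taken without its sign; in eight of ten pairs the gap moves by 0.5 kcal/mol at most; counted over the 296 pairs whose gap is called in the gas phase: the same order in the conductor-like model of toluene in 289, the other order in none, too close to call in 7; the count takes in this pair too.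

When a further pair of the class is taken up, take the gap in the gas phase as the estimate of the gap in the conductor-like model of toluene, usually to within 0.5 kcal/mol; the barriers themselves move at least twice as far: 1.0 kcal/mol in the median against 0.2 kcal/mol; these numbers are on the change of medium alone, not on how true the continuum model is.

This pair's gap moves by 0.6 kcal/mol, beyond the allowance of 0.5 kcal/mol; the order of the two holds, with the nitro member the lower in the gas phase as in the conductor-like model of toluene.

How often such an estimate holds was counted on some computed cases of the class; for further cases it may hold less often.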